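Let us start with what the drawings give us. On the board we have two bridged bicycles, the 2-pyridyl member `[CH:3]1=[CH:8][C@@H:2]2O[C@H:1]1[CH:9]=[C:7]2c1ccccn1` and the 2-furyl member `[CH:3]1=[CH:8][C@H:2]2O[C@@H:1]1[CH:9]=[C:7]2c1ccco1`. In each, C1 and C2 are the bridgeheads. They are tied together three ways: through the ring oxygen, through C9 and C7, and through C3 and C8. The one thing we have changed is the group on C7. That atom carries the double bond to C9 and is bonded directly to C2, a bridgehead that loses a bond. So the group stands next to a breaking bond, one atom away from it, and is itself part of neither breaking bond.

Now the bookkeeping. C2-C8 breaks and C1-C3 breaks, and C3 and C8 leave as acetylene, with C3-C8 rising to a triple bond. In the ring that stays, C2-C7 and C9-C1 rise to double bonds and C7-C9 drops to a single bond, which leaves a furan ring carrying the group on C7.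

What would one expect from the structures alone? The forecaster reasoned that the group could act only indirectly. It pictured conjugation with the C7-C9 double bond in the reactant and with the forming ring later on. It thought of the 2-furyl group as donating and of the 2-pyridyl group as pulling electron density away. Acetylene leaves unactivated, and the forecaster argued that neither effect would have a strong handle on the bond breaking. Both groups should stabilise reactant and transition state to a comparable extent. The forecaster expected two essentially equal barriers, with the 2-furyl one perhaps marginally the lower.

What follows is electronic energy at ωB97M-V/def2-TZVP on geometries from B3LYP-D3(BJ)/def2-SVP in the gas phase wherever nothing else is named, with each barrier counted from the reactant at its lowest located minimum. On the two barriers, the blind forecast that the two barriers would come out about the same does not hold: the barrier in electronic energy above the reactant at its lowest located minimum at ωB97M-V/def2-TZVP//B3LYP-D3(BJ)/def2-SVP in the gas phase for the 2-furyl member, 42.7 kcal/mol, is higher than that for the 2-pyridyl member, 41.5 kcal/mol. The blind forecast of 0.4 kcal/mol for the gap between the two barriers in electronic energy above the reactant at its lowest located minimum at ωB97M-V/def2-TZVP//B3LYP-D3(BJ)/def2-SVP in the gas phase came out 0.8 kcal/mol too small. Stepping from one group to the other on C7, the barrier in electronic energy above the reactant at its lowest located minimum at ωB97M-V/def2-TZVP//B3LYP-D3(BJ)/def2-SVP in the gas phase of the 2-furyl member lies 1.2 kcal/mol above that of the 2-pyridyl member.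

Now we look at the saddle points. The group stands beside C2, so we ask about C2-C8, and then about the remote C1-C3. How far has each come, and how evenly? By bond order is meant the Wiberg bond order in the IAO basis, at B3LYP-D3(BJ)/def2-SVP. Here the two members are about the same in the mean share of their change in bond order that the two breaking bonds have made, the share of its change in bond order that C2-C8 has made, the share of its change in bond order that C1-C3 has made and the synchronicity, all at the transition state. As for where the saddle point sits along the path, the transition state is central in both members.

And where does the step end? Each member arrives at acetylene plus its substituted furan ring. For these end points, the reaction energy in electronic energy between the separate, relaxed molecules of the two sides at ωB97M-V/def2-TZVP//B3LYP-D3(BJ)/def2-SVP in the gas phase for the 2-pyridyl member, 16.4 kcal/mol, and that for the 2-furyl member, 17.0 kcal/mol, are about the same.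

One more pair goes on the board, from the method that supplied the geometries: the barrier in electronic energy above the reactant at its lowest located minimum at B3LYP-D3(BJ)/def2-SVP in the gas phase for the 2-pyridyl member, 36.6 kcal/mol, is lower than that for the 2-furyl member, 37.9 kcal/mol.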